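Study notes, for my later self. The step: `CC[CH2:8][C@@H:2](C=O)[O:5][CH:9]=[O:7]>>CC/[CH:8]=[CH:2]/C=O.[O:5]=[CH:9][OH:7]`.

The forecaster pictured O7 taking H8 from C8 as C2-O5 came apart, all in one event through a ring of six atoms. As drawn, from left to right, this step is an ester pyrolysis (syn elimination of an acid from a carboxylic or carbonic ester). Reading the drawing: C2 bears the aldehyde group and the ester oxygen O5, and its neighbour C8 bears the ethyl group and H8. Across the arrow, H8-O7 forms, H8-C8 and C2-O5 break, C8-C2 rises to a double bond, O5-C9 rises to a double bond and C9-O7 drops to a single bond.

Back to the forecaster's thinking, which went on to the substituents. It expected some positive charge to gather on C2 and some negative charge on the departing acid part. The forecaster reasoned that the aldehyde group would withdraw electrons and would push the barrier up. The forecaster argued that conjugation of the new double bond with the aldehyde carbonyl would already be felt at the transition state and would partly offset that penalty. The ethyl group should help C8 release its hydrogen. The forecaster also judged that the acid formed would be a good leaving partner. The forecaster weighed these effects against one another and settled on one figure for the barrier.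

The forecaster pictured C2-O5 stretched at the transition state and H8 sitting between C8 and O7. The forecaster guessed a length for each of the two breaking bonds. The forecaster assumed roughly synchronous bond changes and concluded that the transition state would be central.

Now over to the calculation. Unless something else is named, barriers are counted from the reactant at its lowest located minimum and given in electronic energy, in the gas phase, at ωB97M-V/def2-TZVP//B3LYP-D3(BJ)/def2-SVP. Across the whole step it has an 11.9 kcal/mol reaction energy at ωB97M-V/def2-TZVP//B3LYP-D3(BJ)/def2-SVP in the gas phase, in electronic energy, between the separate, relaxed molecules of the two sides. For the climb to the saddle point, the computed result is a 53.7 kcal/mol barrier at ωB97M-V/def2-TZVP//B3LYP-D3(BJ)/def2-SVP in the gas phase, in electronic energy, above the reactant at its lowest located minimum. The blind forecast of 43.0 kcal/mol for the barrier in electronic energy above the reactant at its lowest located minimum at ωB97M-V/def2-TZVP//B3LYP-D3(BJ)/def2-SVP in the gas phase lies 10.7 kcal/mol under the calculated value.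

Geometry next, starting with the carbon that gives up its hydrogen. The optimised structures have H8-C8 measuring 1.10 Å at the reactant end of the path and H8-C8 measuring 1.27 Å at the transition state. The forecast of 1.36 Å for H8-C8 is 0.09 Å longer than the calculated value and counts as a hit.

On to the carbon-oxygen bond on the other side of the ring, where the path has C2-O5 measuring 1.45 Å at the reactant end of the path and C2-O5 measuring 2.06 Å at the transition state. The forecast of 2.10 Å for C2-O5 is 0.04 Å longer than the calculated value and counts as a hit.

The bond that forms is worth writing down too: the saddle point has H8-O7 measuring 1.38 Å, and the path ends with H8-O7 measuring 0.98 Å at the product end of the path.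

Bond orders are Wiberg bond orders in the IAO basis and charges are IAO charges, at B3LYP-D3(BJ)/def2-SVP. The three bonds drawn as forming or breaking show H8-O7 with a bond order of 0.31 at the transition state, H8-C8 with a bond order of 0.50 and C2-O5 with a bond order of 0.32. The remaining ring bonds show C8-C2 with a bond order of 1.34, O5-C9 with a bond order of 1.45 and C9-O7 with a bond order of 1.49. Converted to progress: H8-O7 has made 39% of its change in bond order; H8-C8 has made 48% of its change in bond order; C2-O5 has made 64% of its change in bond order. By this measure the bond changes are less synchronous than the forecaster assumed, with C2-O5 ahead of H8-O7. On average the three forming and breaking bonds stand at 50% of their change in bond order. Along the path the bonds change in one stage. The blind forecast that the transition state would be central holds: the saddle point is central.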